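What happens to the atoms in this step, and how much does its barrier depend on the kind of calculation behind it?

Let us start from the structures as drawn: `CC(C)[C:6](C)=[C:8]=O.CCC[CH:9]=[O:2]>>CCC[C@@H:9]1[C@@:6](C)(C(C)C)[C:8](=O)[O:2]1`. As drawn, from left to right, this step is a [2+2] cycloaddition of a ketene with a carbonyl compound to a beta-lactone.

The molecule on the left is the ketene. Its carbon C6 carries two groups, a methyl group and an isopropyl group, and has a double bond to C8. C6 bears no hydrogen. C8 is the central carbon of the ketene: one of its double bonds goes to C6, and the other goes to an oxygen atom that bears no label. The partner is butanal, an aldehyde with an unbranched chain. Its carbonyl carbon C9 carries a propyl group and one hydrogen, and its carbonyl oxygen is O2, bonded to C9 alone. The four reacting atoms are therefore C6 and C8 from the ketene, and C9 and O2 from the aldehyde.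

Two bonds form between the molecules. C6-C9 forms, joining the substituted ketene carbon to the aldehyde carbon. C8-O2 forms, joining the central ketene carbon to the aldehyde oxygen. Within the molecules, C6-C8 drops to a single bond, and C9-O2 drops to a single bond.

The product has a four-membered ring of C6, C8, O2 and C9. C8 is now a carbonyl carbon whose unlabelled oxygen stands outside the ring, C6 is a quaternary carbon bearing the methyl and isopropyl groups, and C9 bears the propyl group and the hydrogen. As drawn, C6 and C9 are both stereocentres.

Electronic energies in the gas phase, barriers from the separated molecules; both levels on geometries from B3LYP-D3(BJ)/def2-SVP. At B3LYP/def2-SVP this step's barrier is 29.6 kcal/mol, at B3LYP-D3(BJ)/def2-SVP 21.4 kcal/mol: a move by -8.2 kcal/mol. Over 357 steps of the class, computed alike, that change has a median of -5.8 kcal/mol; its middle eight tenths run from -7.6 kcal/mol to -4.4 kcal/mol: this step lies under the lower end of that span. Add the class's median to a barrier at B3LYP/def2-SVP: in eight of ten or more of these steps the sum lay within 1.8 kcal/mol of the barrier at B3LYP-D3(BJ)/def2-SVP; on a next step of the class allow for as much. Held against this step: the sum, 23.8 kcal/mol, lies 2.4 kcal/mol from the barrier at B3LYP-D3(BJ)/def2-SVP, 21.4 kcal/mol: outside the allowance.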